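Take the bonds that have to be made and broken in `C[Si](C)(C)CO[C:7]([N:5](C)[SiH3:4])=[O:9]>>C[Si](C)(C)CO/[C:7](=[N:5]\C)[O:9][SiH3:4]`: which are they?

The step drawn here, read from left to right, is a 1,3-shift of a silyl group from nitrogen to oxygen.

Si4-O9 is the bond to form, and Si4-N5 is the bond to break. What is the starting molecule, `C[N:5]([SiH3:4])[C:7](=[O:9])OC[Si](C)(C)C`? It is a carbamate. C7 is its carbonyl carbon, with O9 doubly bonded to it, N5 singly bonded to it, and a third neighbour, an ester oxygen that carries no label. What does N5 carry? It has three neighbours: C7, a methyl group and Si4. And Si4? It has N5 and three hydrogens as its neighbours. O9 has C7 as its one neighbour.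

Now the other substituent on C7. The unlabelled oxygen bears a methylene group, and that methylene is attached to a second silicon atom with three methyl groups. None of the bonds in this chain changes in the step as drawn.

What else changes at the reacting atoms? In the same step, N5-C7 rises to a double bond and C7-O9 drops to a single bond.

What is new in the product, `C/[N:5]=[C:7](/[O:9][SiH3:4])OC[Si](C)(C)C`? It has the new Si4-O9 bond and a double bond between N5 and C7. O9 now bears Si4, and N5 bears the methyl group and no silicon. Both structures are neutral as drawn, with no formal charge on any atom, and each side of the step is one molecule with the same atoms.

Both barriers count from the reactant at its lowest located minimum, at B3LYP-D3(BJ)/def2-SVP in the gas phase, with geometries and harmonic frequencies of that level; in this class one molecule passes through the saddle point.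

Zero-point energy is what a molecule's vibrations keep at absolute zero; a barrier takes in its change from starting point to saddle point.

The barrier goes from 19.7 kcal/mol in electronic energy to 19.1 kcal/mol with zero-point energy: by -0.6 kcal/mol.

104 reactions of the class are counted: their median correction is -0.5 kcal/mol, and four of five run from -0.8 kcal/mol to -0.3 kcal/mol.

What to try on a further reaction of the class: take off 0.5 kcal/mol, allow a margin of 0.3 kcal/mol; at least four cases in five stayed inside that.

Here: 19.2 kcal/mol with the median correction, 19.1 kcal/mol by the calculation: 0.1 kcal/mol apart, inside the margin.

How often such an estimate holds was counted on some computed cases of the class; for further cases it may hold less often.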